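The groups on and beside the reacting atoms can be read off the drawing: `CC(C)(C)C[CH2:3][C:2](=O)[CH:5]=[N+:6]=[N-:8]>>CC(C)(C)C[CH2:3][CH:5]=[C:2]=O.[N:6]#[N:8]`. As drawn, from left to right, this step is a Wolff rearrangement.

In the reactant `CC(C)(C)C[CH2:3][C:2](=O)[CH:5]=[N+:6]=[N-:8]`, a diazo ketone, the carbonyl carbon C2 bears the oxygen and two carbon neighbours, C3 and C5. C3 is a methylene group with two hydrogens, and its further neighbour is a second methylene that carries a tert-butyl group. C5 bears one hydrogen and the diazo group, drawn with a double bond from C5 to N6 and a double bond from N6 to N8, with a formal positive charge on N6 and a formal negative charge on N8. No ring stands in the reactant or in either product.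

Between these atoms, two bonds break. C3-C2 breaks, which takes the alkyl chain off the carbonyl carbon. C5-N6 breaks, which separates N6 and N8 from the carbon skeleton. One new bond, C3-C5, forms. C2-C5, a single bond as drawn in the reactant, rises to a double bond. N6-N8, a double bond as drawn in the reactant, is the triple bond of `N#N`, a separate molecule of dinitrogen with no formal charge. The organic product `CC(C)(C)C[CH2:3][CH:5]=[C:2]=O` is a ketene: C2 bears the oxygen and C5, each by a double bond, and C5 bears C3 and its one hydrogen. The second methylene and the tert-butyl group are drawn unchanged on both sides.

Gas phase, electronic energies, barriers from the reactant at its lowest located minimum; the geometries come from B3LYP-D3(BJ)/def2-SVP. This step's barrier reads 43.7 kcal/mol at B3LYP/def2-SVP and 43.7 kcal/mol at B3LYP-D3(BJ)/def2-SVP, a move by 0.0 kcal/mol. Of its class 101 steps are computed alike: for them that move has a median of 0.0 kcal/mol, and eight of ten lie between -0.7 kcal/mol and +0.8 kcal/mol: this step lies inside that span. The class's median move, 0.0 kcal/mol, is small: what counts on a next step of this class computed alike is the allowance: the barrier at B3LYP/def2-SVP with the median added came within 0.8 kcal/mol of the barrier at B3LYP-D3(BJ)/def2-SVP in eight of ten or more of these steps. For this step the sum is 43.7 kcal/mol and the barrier at B3LYP-D3(BJ)/def2-SVP 43.7 kcal/mol: 0.0 kcal/mol apart, within the allowance; with nothing added the two barriers lie 0.0 kcal/mol apart; this step is one of the 101 steps counted. On the same geometries the more reliable ωB97M-V/def2-TZVP gives this step a barrier of 33.5 kcal/mol.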